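Let us put the step on the board: `C[C:1]1=[CH:8][C:2](=O)[C@H:6]1C1CC1>>C/[C:1]([CH:8]=[C:2]=O)=[CH:6]/C1CC1`.

The forecaster pictured C2-C6 stretching open while C8 would become doubly bonded to C2, C1 would become doubly bonded to C6 and C8-C1 would drop to a single bond. As drawn, from left to right, this step is an electrocyclic ring opening of a cyclobutenone to a vinylketene.

We can read the left-hand structure together. It is a four-membered ring. C2 bears the carbonyl oxygen, C6 bears the cyclopropyl group, C1 bears the methyl group and C8 bears one hydrogen. On the right the ring is open: C2 is the central carbon of the ketene, and C1 and C6 are joined by a double bond, with the cyclopropyl group on C6.

How high should the climb be? The forecaster reasoned that opening the four-membered ring would give a strong push. It reasoned that the ketene would be a high-energy group, and that the step would therefore come out roughly thermoneutral. The forecaster expected the barrier to be set mainly by the cost of stretching the breaking bond while the pi system reorganised. The motion should be conrotatory, and the forecaster mistakenly took the cyclopropyl group to swing outward as a donor through its bent bonds, whereas in the drawn step it swings inward and ends up cis to the ketene. The forecaster judged that this supposed outward swing would lower the barrier a little, and that the methyl group on C1 would stabilise the product alkene slightly.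

What about the geometry at the top? The forecaster assumed the typical stretch of a breaking bond at a transition state, and from that it reasoned its way to a length for C2-C6. The forecaster reasoned that reactant and product would be close in energy and that the geometry would lie roughly midway between the closed ring and the open form, so the transition state should be central.

Now to the calculation, which locates a saddle point with a single imaginary frequency of 565i cm-1. We start with the breaking bond, and the optimised structures carry C2-C6 at 1.57 Å at the reactant end of the path and then C2-C6 at 2.12 Å at the transition state. The forecast of 2.12 Å for C2-C6 is exactly the calculated value and counts as a hit.

Next we want to know how far the bonding has travelled. Charges are IAO charges and bond orders are Wiberg bond orders in the IAO basis, at B3LYP-D3(BJ)/def2-SVP. The breaking bond shows C2-C6 with a bond order of 0.41 at the transition state. Its three neighbours in the change carry C2-C8 with a bond order of 1.36, C1-C6 with a bond order of 1.31 and C8-C1 with a bond order of 1.37. C2-C6 has made 59% of its change in bond order. On the position of the saddle point along the path, the blind forecast that the transition state would be central holds: this is a central transition state. Along the path the bonds change in one stage.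

Let us write the charges on the two carbons of the breaking bond beside each other. We begin with C2 with a charge of 0.37 e at the reactant end of the path and C6 with a charge of -0.16 e. Moving along, we meet C2 with a charge of 0.40 e at the transition state and C6 with a charge of -0.22 e.

That leaves the heights. For these, unless something else is named, an energy here is an electronic energy at B3LYP-D3(BJ)/def2-TZVP on geometries from B3LYP-D3(BJ)/def2-SVP in the gas phase, and a barrier is counted from the minimum at the reactant end of the path. Across the step we have a reaction energy of -3.5 kcal/mol in electronic energy between the minima at the two ends of the path at B3LYP-D3(BJ)/def2-TZVP//B3LYP-D3(BJ)/def2-SVP in the gas phase. Now the climb itself. On the geometries optimised at B3LYP-D3(BJ)/def2-SVP, the saddle point's and those of the minima on both sides, the barrier in electronic energy above the minimum at the reactant end of the path in the gas phase comes to 29.3 kcal/mol at B3LYP-D3(BJ)/def2-SVP, 32.0 kcal/mol at M06-2X/6-311+G(d,p), 32.9 kcal/mol at M06-2X/6-31G(d), 31.6 kcal/mol at M06-2X/def2-TZVP and 28.0 kcal/mol at B3LYP-D3(BJ)/def2-TZVP. The blind forecast of 29.0 kcal/mol for the barrier in electronic energy above the minimum at the reactant end of the path at B3LYP-D3(BJ)/def2-TZVP//B3LYP-D3(BJ)/def2-SVP in the gas phase lies 1.0 kcal/mol over the calculated value and counts as a hit.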